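Groups on the reacting atoms, as drawn in `C/[CH:4]=[N:2]/[C:9](C)(N)[CH:7]=O>>C[CH:4](/[N:2]=[C:9](\C)N)[CH:7]=O`: C4 is an imine carbon with a methyl group and one hydrogen, and C9 is a saturated carbon with a methyl group, an amino group, N2 and the formyl carbon C7. In this step a carbon-carbon bond forms, a carbon-carbon bond breaks, a carbon-nitrogen single bond becomes a double bond and a carbon-nitrogen double bond becomes a single bond; the steps of its class, steps that start from one molecule, taken from two public data sets and computed anew, all share this pattern of bonds between the same elements. Membership goes by the changing bonds and by which of them share an atom, not by what else the molecule bears; the largest member has 10 non-hydrogen atoms. The reactant is one open-chain molecule, and its imine nitrogen N2 is bonded to both C4 and C9. C7 is an aldehyde carbon, with its oxygen and one hydrogen. Across the imine double bond, the drawing has the methyl group on C4 and C9 on opposite sides. Four bonds change, all among C4, N2, C9 and C7. C4-C7 forms and C9-C7 breaks. C9-N2 rises to a double bond, and C4-N2 drops to a single bond. At the saddle point, C4, N2, C9 and C7 form a ring of four atoms. The product is an amidine: C9 now bears the methyl group, the amino group and the double bond to N2, and C4 bears the formyl group. The methyl group on C9 and C4 are drawn on the same side of the new double bond. Measured from the minimum at the reactant end of the path, the two barriers share one level, B3LYP-D3(BJ)/def2-SVP in the gas phase, which also gave geometries and harmonic frequencies; in this class one molecule passes through the saddle point. Vibrations keep half a quantum each even at absolute zero: the zero-point energy; its change on the way to the saddle point goes into the barrier. This step's barrier goes from 63.4 kcal/mol in electronic energy to 61.5 kcal/mol with zero-point energy: by -1.9 kcal/mol. -2.6 kcal/mol is the median correction over 139 of the class's steps, and -3.7 kcal/mol to -1.7 kcal/mol holds four in five of them; the step told here lies inside that range. On a further step of the class take 2.6 kcal/mol off the electronic barrier and keep a margin of 1.1 kcal/mol: that held in at least four of five counted steps. What the median correction gives here, 60.8 kcal/mol, misses the computed 61.5 kcal/mol by 0.7 kcal/mol: inside the margin.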